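Study notes on one step, the reaction as drawn: `COc1ccc([C:3]2=[CH:2][C@H:7](C)[O:6][C:5](=O)[CH2:9]2)cc1>>COc1ccc([C:3](/[CH:2]=[CH:7]\C)=[CH2:9])cc1.O=[C:5]=[O:6]`.

The forecaster thought at once of a six-membered unsaturated lactone ring falling apart into a conjugated diene and a small leaving molecule. The step drawn here, read from left to right, is a retro-hetero-Diels-Alder loss of carbon dioxide from a 3,6-dihydro-2-pyranone to a diene.

Reading the drawing before anything else: C7 carries the methyl group, C3 carries the methoxyphenyl ring, and C5 is the carbonyl carbon. C9 is the ring methylene between C3 and C5. As drawn, C9-C5 and C7-O6 break. C3-C2 drops to a single bond. C9-C3 rises to a double bond, C2-C7 rises to a double bond, and O6-C5 rises to a double bond.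

The forecaster reasoned that the two cleavages should be unequal. It reasoned that stretching C7-O6 would put positive character on a secondary allylic position, stabilised through the double bond and the anisyl ring with its donating methoxy group. It expected the departing oxygen to take up negative charge in a carboxylate-like unit. The forecaster concluded that C7-O6 should be the leading bond and strongly stretched at the transition state. C9-C5, a plain carbon-carbon bond next to a methylene, was thought to stay the less stretched of the two. The forecaster judged the transition state central overall, with one bond far gone and the other only begun.

For the height of the climb, the forecaster argued that both bonds would be partly broken at the saddle point. It reasoned that the unequal cleavage would weaken the delocalisation around the cyclic array, and it reasoned that no new aromatic ring would form to pay for the cleavage. These factors should push the barrier up. The forecaster expected the donor aryl group and the stable leaving molecule to pull it down again, measured against a plain hydrocarbon ring.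

Now the calculation, one bond at a time. How far does the carbon-carbon bond stretch? The optimised structures have C9-C5 at 1.52 Å at the reactant end of the path, and then C9-C5 at 1.73 Å at the transition state. The forecast of 1.95 Å for C9-C5 was 0.22 Å too long.

The carbon-oxygen bond comes next. Here the computed path runs from C7-O6 at 1.44 Å at the reactant end of the path to C7-O6 at 2.30 Å at the transition state. The forecast of 2.25 Å for C7-O6 was 0.05 Å too short, which counts as a hit.

Lengths alone leave open how much bonding remains, so on to the electrons. Bond orders are Wiberg bond orders in the IAO basis and charges are IAO charges, at B3LYP-D3(BJ)/def2-SVP. The saddle point has C9-C5 with a bond order of 0.67 at the transition state and C7-O6 with a bond order of 0.21. Around the carbon frame it shows C9-C3 with a bond order of 1.21, C2-C7 with a bond order of 1.50 and C3-C2 with a bond order of 1.36. The leaving unit has O6-C5 with a bond order of 1.51.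

What does that make of the position of the transition state? C9-C5 has covered 31% of the way to its product bond order, and C7-O6 has covered 77% of the way to its product bond order. On average the two breaking bonds stand at 54% of their change in bond order. The blind forecast that the transition state would be central holds: the transition state is central.

Last come the energies. Barriers are counted from the minimum at the reactant end of the path; unless something else is named they are given in free energy (low modes after Grimme, 1 M), in the gas phase, at ωB97M-V/def2-TZVP//B3LYP-D3(BJ)/def2-SVP. For the whole step the calculation has a reaction energy of -3.0 kcal/mol in free energy (low modes after Grimme, 1 M) between the minima at the two ends of the path at ωB97M-V/def2-TZVP//B3LYP-D3(BJ)/def2-SVP in the gas phase. The climb itself is a barrier in free energy (low modes after Grimme, 1 M) above the minimum at the reactant end of the path at ωB97M-V/def2-TZVP//B3LYP-D3(BJ)/def2-SVP in the gas phase that comes to 45.2 kcal/mol. The blind forecast of 39.0 kcal/mol for the barrier in free energy (low modes after Grimme, 1 M) above the minimum at the reactant end of the path at ωB97M-V/def2-TZVP//B3LYP-D3(BJ)/def2-SVP in the gas phase was 6.2 kcal/mol too low.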